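Take your pencil and read the drawing with me, starting from the groups on the reacting atoms: `Fc1cc(F)cc([C:1]#[N+:6][CH2-:4])c1.COC(=O)[C:3]#[N:8]>>COC(=O)[C:3]1=[N:8][CH2:4][N:6]=[C:1]1c1cc(F)cc(F)c1`. Begin with the left-hand partner, `[CH2-:4][N+:6]#[C:1]c1cc(F)cc(F)c1`. C1 carries a phenyl ring with two fluorine atoms on it, and you see C1 triply bonded to N6, which has a formal plus charge. N6 in turn holds C4, a methylene end with a formal minus charge. Now turn to the second partner, `COC(=O)[C:3]#[N:8]`. C3 carries the ester group and is triply bonded to N8, so the cyano group sits directly on the carbonyl carbon of that ester. N8 has no other neighbour on this side of the arrow.

The step drawn here, read from left to right, is a 1,3-dipolar cycloaddition of a nitrile ylide to a cyano group.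

Now compare the two sides of the arrow, atom by atom. Two bonds form: C1-C3 and C4-N8. The product, `COC(=O)[C:3]1=[N:8][CH2:4][N:6]=[C:1]1c1cc(F)cc(F)c1`, holds a five-membered ring. Walk round it and you pass C1, C3, N8, C4 and N6. C1-N6 and C3-N8 are each drawn triple on the left and double on the right. C4 now stands between the two nitrogen atoms and keeps its two hydrogens. C1 still carries the fluorinated ring, and C3 still carries the ester group. The two fluorine atoms stand in the same places on both sides of the arrow.

Two conventions will serve you from here on. What follows is electronic energy at B3LYP-D3(BJ)/def2-SVP in the gas phase, with each barrier counted from the complex of the two partners, wherever nothing else is named. By bond order is meant the Wiberg bond order in the IAO basis. The path has a single stage.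

Put your finger on the pair C1 and C3, and on the pair C4 and N8. At 3% of the stretch of the path in which the bonds change, the electronic energy at B3LYP-D3(BJ)/def2-SVP in the gas phase is 2.9 kcal/mol above the complex of the two partners, with C1-C3 at 2.58 Å (bond order 0.08), C4-N8 at 2.76 Å (0.07).

Where does the transition state lie? The transition state comes at 36% of the stretch of the path in which the bonds change.

How much of their change in bond order have the forming bonds made at that point? The two forming bonds have made 22% of their change in bond order at the transition state, on average: by that measure (under 40% early, over 60% late) it is early; where it lies on the way, in per cent of the stretch, is another measure.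

And how high is the climb? It comes out as a barrier of 6.3 kcal/mol in electronic energy above the complex of the two partners at B3LYP-D3(BJ)/def2-SVP in the gas phase. Beside it stands a barrier of 7.4 kcal/mol in electronic energy above the complex of the two partners at ωB97M-V/def2-TZVP//B3LYP-D3(BJ)/def2-SVP in the gas phase.

Keep your finger on C1-C3 and C4-N8 for one further look along the path. At 98% of the stretch of the path in which the bonds change, the electronic energy at B3LYP-D3(BJ)/def2-SVP in the gas phase is 45.6 kcal/mol below the complex of the two partners, with C1-C3 at 1.60 Å (bond order 0.95), C4-N8 at 1.53 Å (0.96).

Mind you, the point at 98% of that stretch is not the path's end: its energy stands 10.8 kcal/mol above the minimum at the product end of the path. For the step as a whole, the calculation gives a reaction energy of -56.4 kcal/mol in electronic energy between the minima at the two ends of the path at B3LYP-D3(BJ)/def2-SVP in the gas phase.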